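Which way round does this alkyne add to this nitrone, and how high is the barrier each way?

Start with what is drawn. In `CC(=O)/[CH:5]=[N+:9](/C)[O-:3]` the carbon C5 carries an acetyl group and one hydrogen, and it is double-bonded to N9. N9 carries a methyl group and O3, and the formal positive charge sits on N9 and the formal negative charge on O3. In `COC(=O)CC[C:2]#[CH:6]` the triple bond joins C2 and C6. C6 carries a hydrogen, and C2 carries a two-carbon chain that ends in a methyl ester group.

Two bonds form on each path, and the partners can meet in two orientations. On the substituted carbon at oxygen path, C5-C6 and O3-C2 form and give `COC(=O)CC[C:2]1=[CH:6][C@H:5](C(C)=O)[N:9](C)[O:3]1`. On the substituted carbon at carbon path, C5-C2 and O3-C6 form and give `COC(=O)CC[C:2]1=[CH:6][O:3][N:9](C)[C@@H:5]1C(C)=O`. In both products C5-N9 drops to a single bond, and C2 and C6 are joined by a double bond inside a five-membered ring.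

The forecaster reasoned that the acetyl group would pull electron density out of the nitrone. The forecaster thought that the alkyl chain would leave the alkyne mildly electron-rich. It expected that the controlling interaction would be the alkyne's filled orbital with the nitrone's empty orbital. The forecaster reasoned that the empty orbital would be concentrated on C5 and that the filled orbital would be polarized toward C6. Matching these ends should form C5-C6 and close O3 onto C2. The forecaster argued that bringing C2 onto C5 would put the chain next to the acetyl group, while a place next to O3 would be cheap. The forecaster expected that the substituted carbon at oxygen path would have the lower barrier.

Unless something else is named, an energy here is an electronic energy at ωB97M-V/def2-TZVP on geometries from B3LYP-D3(BJ)/def2-SVP in the gas phase and a barrier is counted from the separated molecules. The blind forecast that the substituted carbon at oxygen path would have the lower barrier does not hold: the barrier in electronic energy above the separated molecules at ωB97M-V/def2-TZVP//B3LYP-D3(BJ)/def2-SVP in the gas phase on the substituted carbon at carbon path, 10.2 kcal/mol, and that on the substituted carbon at oxygen path, 10.6 kcal/mol, are about the same. Set side by side, the barrier in electronic energy above the separated molecules at ωB97M-V/def2-TZVP//B3LYP-D3(BJ)/def2-SVP in the gas phase of the substituted carbon at oxygen path and that of the substituted carbon at carbon path lie 0.4 kcal/mol apart, which counts as about the same. The substituted carbon at carbon path and the substituted carbon at oxygen path lie too close to name a winner. Turning to the two products, the reaction energy in electronic energy between the separate, relaxed molecules of the two sides at ωB97M-V/def2-TZVP//B3LYP-D3(BJ)/def2-SVP in the gas phase on the substituted carbon at oxygen path, -52.5 kcal/mol, is lower than that on the substituted carbon at carbon path, -51.0 kcal/mol.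

Now the transition states themselves. On each path the reacting atoms form a ring of five atoms there, and the carbonyl group on C5 is s-trans. One convention belongs here: charges are IAO charges and bond orders are Wiberg bond orders in the IAO basis, at B3LYP-D3(BJ)/def2-SVP. The transition state is early in both paths. The two paths are about the same in the mean share of their change in bond order that the two forming bonds have made, the charge on C5 and the synchronicity, all at the transition state. Looking at the two forming bonds of one path, O3-C6 and C5-C2 are about equally far along at the transition state of the substituted carbon at carbon path.

What charges do the atoms that meet carry? Keep in mind that C2 is the carbon with the chain and C6 the carbon with the hydrogen, on both paths. The substituted carbon at oxygen path shows a charge of -0.42 e on O3 at the transition state of the substituted carbon at oxygen path, a charge of -0.26 e on C6 and a charge of 0.02 e on C2. The substituted carbon at carbon path shows a charge of -0.40 e on O3 at the transition state of the substituted carbon at carbon path, a charge of -0.09 e on C2 and a charge of -0.15 e on C6.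

For a second reading of the pair of barriers, the barrier in electronic energy above the separated molecules at B3LYP-D3(BJ)/def2-SVP in the gas phase on the substituted carbon at carbon path, 4.8 kcal/mol, and that on the substituted carbon at oxygen path, 5.6 kcal/mol, are about the same.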